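`O=[C:9]([N:2]=[N+:3]=[N-:5])[c:6]1ccncc1`

Let us write on the board what has to happen. C6-N2 forms, C6-C9 breaks and N2-N3 breaks, so one new bond and two lost. In the acyl azide `[N-:5]=[N+:3]=[N:2][C:9](=O)[c:6]1ccncc1` the ring carbon C6 carries the carbonyl carbon C9, and C9 carries the azide chain of N2, N3 and N5. In the same step C9-N2 rises to a double bond, and N3-N5 ends as the triple bond of `N#N`, which leaves as a molecule of its own. What stays behind is the isocyanate `O=[C:9]=[N:2][c:6]1ccncc1`, with C6 now on N2. Nothing in the six-membered ring is drawn differently on the two sides.

The saddle point between these structures and the minima on both sides come from an optimisation at B3LYP-D3(BJ)/def2-SVP in gas phase. Every other level we bring to the board is a single point on those same structures. What does it cost to reach the saddle point? How far does that number differ when we hold the structures and change only the level? And what happens to the energy of the whole step when we do the same? Our convention for the board: energies are given in electronic energy at B3LYP-D3(BJ)/def2-SVP in the gas phase, unless something else is named, and a barrier is counted from the reactant at its lowest located minimum.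

We take the shifts before the barriers, and we go through three other levels in turn. We start the column here: in electronic energy in the gas phase, the change from B3LYP-D3(BJ)/def2-SVP to B3LYP/6-31G(d)//B3LYP-D3(BJ)/def2-SVP lowers the barrier, counted from the reactant at its lowest located minimum, by 5.5 kcal/mol. Next we swap in another functional at the same basis set: in electronic energy in the gas phase, the change from B3LYP-D3(BJ)/def2-SVP to PBE0-D3(BJ)/def2-SVP//B3LYP-D3(BJ)/def2-SVP raises the barrier, counted from the reactant at its lowest located minimum, by 5.0 kcal/mol. Keeping that functional and taking the other basis set, in electronic energy in the gas phase, the change from B3LYP-D3(BJ)/def2-SVP to PBE0-D3(BJ)/def2-TZVP//B3LYP-D3(BJ)/def2-SVP lowers the barrier, counted from the reactant at its lowest located minimum, by 1.8 kcal/mol.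

Now the barriers themselves, with the geometry's own level at the head of the column and the others in the order we just used. Keeping the structures of the saddle point and of the minima on both sides as B3LYP-D3(BJ)/def2-SVP gave them, the barrier in electronic energy above the reactant at its lowest located minimum in the gas phase is 40.9 kcal/mol at B3LYP-D3(BJ)/def2-SVP, 35.3 kcal/mol at B3LYP/6-31G(d), 45.8 kcal/mol at PBE0-D3(BJ)/def2-SVP and 39.1 kcal/mol at PBE0-D3(BJ)/def2-TZVP.

Now the far end of the step: `N#N` and `O=C=Nc1ccncc1` apart from each other, set against `[N-]=[N+]=NC(=O)c1ccncc1`. On the board we write a reaction energy in electronic energy between the separate, relaxed molecules of the two sides at B3LYP-D3(BJ)/def2-SVP in the gas phase that comes to -46.0 kcal/mol. Beside it stands a reaction energy in electronic energy between the separate, relaxed molecules of the two sides at B3LYP/6-31G(d)//B3LYP-D3(BJ)/def2-SVP in the gas phase that comes to -49.2 kcal/mol. The next entry is a reaction energy in electronic energy between the separate, relaxed molecules of the two sides at PBE0-D3(BJ)/def2-SVP//B3LYP-D3(BJ)/def2-SVP in the gas phase that comes to -42.1 kcal/mol. The column closes with a reaction energy in electronic energy between the separate, relaxed molecules of the two sides at PBE0-D3(BJ)/def2-TZVP//B3LYP-D3(BJ)/def2-SVP in the gas phase that comes to -46.0 kcal/mol. Outside that comparison, ωB97M-V/def2-TZVP, which benchmarks usually find more accurate, gives this step a barrier of 31.7 kcal/mol and a reaction energy of -54.9 kcal/mol on the same geometries.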